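In `CC(C)[C:8](/[CH:9]=[CH:1]/COC[CH:6]=[CH2:5])=[CH2:4]>>CC(C)[C:8]1=[CH:9][C@@H:1]2COC[C@@H:6]2[CH2:5][CH2:4]1`, an isopropyl group sits on C8, C4 is a terminal methylene carbon, and C1 carries a methylene group that leads through an ether oxygen and a second methylene group to C6, the inner carbon of a terminal alkene whose outer carbon is C5. The step drawn here, read from left to right, is an intramolecular Diels-Alder reaction. As drawn, C1-C6 and C4-C5 form in this step, C9-C8 rises to a double bond, and each of C1-C9, C8-C4 and C6-C5 drops to a single bond. The product holds a six-membered carbon ring fused to a five-membered ring that contains the oxygen atom. At the saddle point the two rings meet at C1-C6, and the ring fusion is cis.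

The forecaster reasoned that neither partner was activated. It judged that the alkene was plain and terminal and that the diene was only alkyl-substituted. It thought the ether oxygen too remote to polarize C5 or C6 much. The forecaster argued that the tether would hold the two ends near one another, but that it would also force the diene out of its extended conformation. It expected a barrier somewhat above that of a simple unactivated cycloaddition. The forecaster reasoned that two pi bonds would give way to two sigma bonds. It expected the fused five-membered ring and the lost conjugation to take back part of that gain. It expected a strongly downhill step overall.

How high is the barrier? Unless something else is named, barriers are counted from the reactant at its lowest located minimum and given in electronic energy, in the gas phase, at ωB97M-V/def2-TZVP//B3LYP-D3(BJ)/def2-SVP. The calculation gives a barrier of 25.1 kcal/mol at ωB97M-V/def2-TZVP//B3LYP-D3(BJ)/def2-SVP in the gas phase, in electronic energy, above the reactant at its lowest located minimum. The blind forecast of 27.0 kcal/mol for the barrier in electronic energy above the reactant at its lowest located minimum at ωB97M-V/def2-TZVP//B3LYP-D3(BJ)/def2-SVP in the gas phase turned out 1.9 kcal/mol too high, which counts as a hit.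

Zero-point energy is the first correction, and going from electronic energy to electronic energy with zero-point energy at B3LYP-D3(BJ)/def2-SVP in the gas phase moves the barrier, counted from the reactant at its lowest located minimum, by 0.4 kcal/mol: the two values count as about the same. The enthalpy stands at a barrier of 24.3 kcal/mol at ωB97M-V/def2-TZVP//B3LYP-D3(BJ)/def2-SVP in the gas phase, in enthalpy, above the reactant at its lowest located minimum. In free energy the saddle point lies at a barrier of 28.1 kcal/mol at ωB97M-V/def2-TZVP//B3LYP-D3(BJ)/def2-SVP in the gas phase, in free energy (harmonic, 1 atm), above the reactant at its lowest located minimum. Going from electronic energy to free energy (harmonic, 1 atm) at B3LYP-D3(BJ)/def2-SVP in the gas phase raises the barrier, counted from the reactant at its lowest located minimum, by 3.0 kcal/mol. With the low modes treated after Grimme, the computed value is a barrier of 27.3 kcal/mol at ωB97M-V/def2-TZVP//B3LYP-D3(BJ)/def2-SVP in the gas phase, in free energy (low modes after Grimme, 1 atm), above the reactant at its lowest located minimum. The standard state of a free energy for dissolved species fixes the reference concentration at which each species is counted. On the molar standard state the harmonic treatment yields a barrier of 28.1 kcal/mol at ωB97M-V/def2-TZVP//B3LYP-D3(BJ)/def2-SVP in the gas phase, in free energy (harmonic, 1 M), above the reactant at its lowest located minimum. The treatment after Grimme on that standard state yields a barrier of 27.3 kcal/mol at ωB97M-V/def2-TZVP//B3LYP-D3(BJ)/def2-SVP in the gas phase, in free energy (low modes after Grimme, 1 M), above the reactant at its lowest located minimum.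

A second starting point is the minimum at the reactant end of the path, and from it the calculation gives a barrier of 23.1 kcal/mol at ωB97M-V/def2-TZVP//B3LYP-D3(BJ)/def2-SVP in the gas phase, in electronic energy, above the minimum at the reactant end of the path.

The step has a reaction energy of -41.7 kcal/mol at ωB97M-V/def2-TZVP//B3LYP-D3(BJ)/def2-SVP in the gas phase, in electronic energy, between the reactant and the product, each at its lowest located minimum. The blind forecast of -39.0 kcal/mol for the reaction energy in electronic energy between the reactant and the product, each at its lowest located minimum at ωB97M-V/def2-TZVP//B3LYP-D3(BJ)/def2-SVP in the gas phase turned out 2.7 kcal/mol too high. The path has a reaction energy of -43.4 kcal/mol at ωB97M-V/def2-TZVP//B3LYP-D3(BJ)/def2-SVP in the gas phase, in electronic energy, between the minima at the two ends of the path. The path also has a reaction energy of -41.2 kcal/mol at B3LYP-D3(BJ)/def2-SVP in the gas phase, in electronic energy, between the minima at the two ends of the path.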